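Good morning, and pencils ready: start with what sits on and next to the atoms that react, in the reaction as drawn, `C[c:9]1[cH:7][cH:1]c(=O)o[cH:3]1.CS[C:8]#[C:5]C>>CS[C:8]1=[C:5](C)[C@H:1]2C(=O)O[C@@H:3]1[C:9](C)=[CH:7]2`.

The step drawn here, read from left to right, is a Diels-Alder reaction of a 2-pyrone with an alkyne.

What sits at the reacting atoms of the ring, `C[c:9]1[cH:7][cH:1]c(=O)o[cH:3]1`? Take C1: it carries one hydrogen, and its neighbours are C7 and the carbonyl carbon of the ring. Now C3: it also carries one hydrogen, and its neighbours are the ring oxygen and C9. C9 forms no new bond, yet it stands right next to C3 and carries a methyl group. C7, between C1 and C9, carries a hydrogen.

And the alkyne, `C[C:5]#[C:8]SC`? Its two triple-bonded carbons are C5 and C8. C5 carries a methyl group and C8 a methylthio group, with the sulfur bonded straight to C8. Neither of these two carbons carries a hydrogen.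

Which bonds form? Two, and you can read them off the labels: C1-C5 and C3-C8. So the alkyne carbon with the methyl group joins the ring carbon next to the carbonyl carbon, and the alkyne carbon with the sulfur joins the ring carbon next to the ring oxygen.

Does a bond break? None does in this step as drawn: the carbonyl carbon and the ring oxygen stay in place, and they end up as a bridge between C1 and C3.

What about the bonds that remain? Draw the ring of the reactant with its two carbon-carbon double bonds, C1 to C7 and C9 to C3. Then C1-C7 drops to a single bond, C9-C3 drops to a single bond, and C7-C9 rises to a double bond. The triple bond C5-C8 is drawn as a double bond in the product, with the methyl and methylthio groups still at its ends.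

Now look at the product, `CS[C:8]1=[C:5](C)[C@@H:1]2[CH:7]=[C:9](C)[C@H:3]1OC2=O`. C1 and C3 are the two bridgeheads, each with its hydrogen, and three bridges join them: C5 with C8, C7 with C9, and the carbonyl carbon with the ring oxygen.

Counted from the complex of the two partners, the energies are electronic, at B3LYP-D3(BJ)/def2-SVP in the gas phase; how far a bond has come is measured by the share made of its change in Wiberg bond order from end to end of the path. 26.3 kcal/mol is the barrier, -28.3 kcal/mol the reaction energy. The saddle point has C1-C5 at 2.33 Å (bond order 0.28) and C3-C8 at 2.16 Å (bond order 0.36). The 375 steps of its class, computed alike, have a median of 33% for how far the two forming bonds have come at the saddle point, and eight of ten lie between 31% and 34%; here it is 33% on the mean: this step lies at that median. Of these steps the half with a reaction energy of -32.2 kcal/mol or under has its saddle points at a median of 32%, the other half at 34%: in this class the bonds have come less far at the saddle points of the more downhill steps; this step is of the less downhill half. The 167 classes computed alike, cut in three by their median reaction energies: in the most downhill third (-107.9 kcal/mol to -35.0 kcal/mol) the classes' saddle points lie at a median of 26%, in the middle third at 39%, in the third at the uphill end (-7.8 kcal/mol to +38.4 kcal/mol) at 51%; this step's class, at -32.2 kcal/mol, is of the middle third; for related steps textbooks know this direction, the more downhill the earlier the saddle point, as the Hammond postulate. Eight of ten or more of the steps of this step's class keep within 2 points of its median; allow for as much on a next step of the class; less far the more downhill that next step is.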